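Which groups sit on the reacting atoms of `Fc1cccc([C:5]#[N+:1][O-:2])c1.C[C:6]#[C:3]CO>>C[c:6]1[o:2][n:1][c:5](-c2cccc(F)c2)[c:3]1CO`? In the nitrile oxide `Fc1cccc([C:5]#[N+:1][O-:2])c1`, C5 carries a phenyl ring with a fluorine meta to C5. In the alkyne `C[C:6]#[C:3]CO`, C6 carries a methyl group and C3 carries a hydroxymethyl group, a methylene carbon with a hydroxyl group on it.

As drawn, from left to right, this step is a 1,3-dipolar cycloaddition of a nitrile oxide to an alkyne.

What is each molecule on the two sides? The nitrile oxide is a linear-drawn chain of three atoms, C5, N1 and O2, with a formal positive charge on N1 and a formal negative charge on O2. The alkyne is a neutral alcohol with its triple bond between C3 and C6. The product side holds one neutral molecule, `C[c:6]1[o:2][n:1][c:5](-c2cccc(F)c2)[c:3]1CO`, an isoxazole with no formal charges as drawn. Its ring has five atoms and runs O2, N1, C5, C3, C6 and back to O2.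

Which bonds are new on the product side? C5-C3 forms, joining the carbon that bears the fluorophenyl ring to the carbon that bears the hydroxymethyl group. O2-C6 forms, joining the oxygen to the carbon that bears the methyl group.

Which bonds are gone? No connection between labelled atoms is lost. C5-N1 and C3-C6 are triple bonds on the reactant side and ring bonds on the product side.

Electronic energies in the gas phase are used throughout; only the level of the energy changes: the geometries are those of B3LYP-D3(BJ)/def2-SVP; each reaction energy is taken between the separate, relaxed molecules of the two sides.

For this step the calculation gives a reaction energy of -83.3 kcal/mol at B3LYP-D3(BJ)/def2-SVP and of -75.9 kcal/mol at B3LYP-D3(BJ)/def2-TZVP; that is a shift of +7.4 kcal/mol.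

Among the 231 steps counted for this class, the shift has its median at +6.5 kcal/mol; +5.4 kcal/mol to +7.7 kcal/mol holds eight of ten; this step, one of those counted, lies inside that span.

As to a further step of the class, the class's rule gives its reaction energy at B3LYP-D3(BJ)/def2-TZVP as the one at B3LYP-D3(BJ)/def2-SVP plus 6.5 kcal/mol, with a margin of 1.2 kcal/mol, as far as that span reaches from the median; that margin is on the change of level alone.

On this step: -83.3 kcal/mol plus 6.5 kcal/mol gives -76.8 kcal/mol; the value computed at B3LYP-D3(BJ)/def2-TZVP is -75.9 kcal/mol; the difference, 0.9 kcal/mol, is inside the margin.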